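Start with the groups on the reacting atoms in the drawing: `C/[N:8]=[C:5](\C)[O:9][c:1]1ccccc1Cl>>C[N:8]([C:5](C)=[O:9])[c:1]1ccccc1Cl`. As drawn, from left to right, this step is a Chapman rearrangement. The molecule on the left is an imidate, neutral as drawn. C5 carries a methyl group, a double bond to N8 and a single bond to O9. N8 carries a methyl group of its own. O9 links C5 to C1, a carbon of a benzene ring. Chlorine sits on one ring carbon next to C1, and hydrogen sits on the other. The molecule on the right is an isomer of the first, an amide. Its N8 is bonded to three carbons: its methyl group, C5 and C1. Its C5 carries the methyl group and a double bond to O9. The C1-N8 bond forms and the C1-O9 bond breaks: C1 passes from O9 to N8. The C5-N8 bond drops to a single bond, and the O9-C5 bond rises to a double bond. Nothing was optimised in a solvent model: the gas-phase geometries are kept, and the energy in such a model is computed on them as they are; as its zero a barrier has the reactant at its lowest located minimum; the barriers told here are electronic energies, all at B3LYP-D3(BJ)/def2-SVP. The barrier of this step is 38.9 kcal/mol in the gas phase, 36.8 kcal/mol in a conductor-like polarizable continuum model of acetonitrile: a change of -2.1 kcal/mol. Among the steps counted for the class, 151 in all, the same change of medium shifts the barrier by -2.1 kcal/mol in the median, and by -3.5 kcal/mol to -1.1 kcal/mol in eight of ten; this step, itself counted, lies within that span. If a further step of this class is in question, the barrier in the gas phase less 2.1 kcal/mol serves as the estimate of the one in the conductor-like model of acetonitrile, the margin being 1.4 kcal/mol, the span's greatest distance from the median; the margin tells how well the one medium's barrier can stand in for the other's, nothing on the continuum model's accuracy; more than half of the median shift is margin here (1.4 kcal/mol of 2.1 kcal/mol): the direction carries to a further step, the size much less so. For the step at hand, 38.9 kcal/mol less 2.1 kcal/mol gives 36.8 kcal/mol, the very value computed in the conductor-like model of acetonitrile, to the tenth; with nothing taken off the gap would be 2.1 kcal/mol.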